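Which bonds have to be made and broken in `C[SiH:4](C)[CH2:1]/[CH:5]=[CH:3]/c1cccc(F)c1>>C[SiH:4](C)[C@H:3](c1cccc(F)c1)[CH:5]=[CH2:1]`, and how far does the barrier of this step depend on the kind of calculation?

The bond to be made is Si4-C3, and the bond to be broken is Si4-C1. The step drawn here, read from left to right, is a 1,3-silyl shift of an allylsilane.

Take the reactant atom by atom. Si4 carries two methyl groups and one hydrogen, and its fourth bond goes to C1, a methylene carbon. C1 is attached to C5, which carries one hydrogen, and C5 is joined to C3 by a double bond drawn trans. C3 carries one hydrogen and an aromatic ring of six carbons, with a fluorine on the ring at a position meta to C3. The silicon therefore stands at one end of a chain of three carbons, C1, C5 and C3, and the aromatic ring stands at the other end.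

Now the changes, one bond at a time. Si4-C1 breaks and Si4-C3 forms, so the silyl group ends up at the other end of the chain. In the same step, C1-C5 rises to a double bond and C5-C3 drops to a single bond. The two methyl groups and the hydrogen stay on Si4, every carbon keeps its own hydrogens, and the aromatic ring and its fluorine are untouched, which makes reactant and product isomers.

The product is `[CH2:1]=[CH:5][C@@H:3](c1cccc(F)c1)[SiH:4](C)C`. New in it are the Si4-C3 bond and a terminal double bond, C1-C5. C3 now bears a hydrogen, the aromatic ring, the silyl group and the vinyl group, four different groups, so it is a stereocentre, drawn in one configuration.

Geometries from B3LYP-D3(BJ)/def2-SVP; on them electronic energies in the gas phase, barriers from the reactant at its lowest located minimum. At M06-2X/def2-TZVP this step's barrier is 45.9 kcal/mol, at ωB97M-V/def2-TZVP 47.6 kcal/mol: a move by +1.7 kcal/mol. The 138 steps of its class computed alike show +1.5 kcal/mol in the median for that change, eight of ten between +1.1 kcal/mol and +2.0 kcal/mol: this step lies inside that span. The barrier at M06-2X/def2-TZVP with the class's median added came within 0.5 kcal/mol of the barrier at ωB97M-V/def2-TZVP in eight of ten or more of these steps: allow for as much on a next step of the class. For this step too the sum came within the allowance: 47.4 kcal/mol, 0.2 kcal/mol from its barrier at ωB97M-V/def2-TZVP; with nothing added the two barriers lie 1.7 kcal/mol apart; this step is itself among the 138 steps counted.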